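Student: When somebody quotes the barrier of this step, which number do they mean?

Tutor: Let us start from the drawing, `C[C:1](=[CH2:2])[N-:4][N+:3]#[C:9]C(F)(F)F>>C[C:1]1=[N:4][N:3]=[C:9](C(F)(F)F)[CH2:2]1`. On the left, C1 carries a methyl group, is double-bonded to C2, a methylene end, and is joined to N4, which bears a formal negative charge. N4 is bonded to N3, which bears a formal positive charge, and N3 is triple-bonded to C9, the carbon that carries the trifluoromethyl group. On the right stands a five-membered ring with the methyl group and the trifluoromethyl group on it. C9-C2 is the new bond. N4-C1 rises to a double bond, C1-C2 drops to a single bond, and C9-N3 is drawn triple on the left and double on the right. As drawn, from left to right, this step is a 1,5-electrocyclisation of an N-vinyl nitrile imine.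

How high is the saddle point between the two ends? How many values can one saddle point carry, and from which starting point is each counted? Here the level is ωB97M-V/def2-TZVP//B3LYP-D3(BJ)/def2-SVP in the gas phase, energies are told in electronic energy and a barrier is measured from the reactant at its lowest located minimum, save where something else is named. On that footing the step has a 14.7 kcal/mol barrier in electronic energy above the reactant at its lowest located minimum at ωB97M-V/def2-TZVP//B3LYP-D3(BJ)/def2-SVP in the gas phase.

Now let us go from the bare electronic energy through the other kinds. Zero-point energy is the vibrational energy that a molecule keeps even in its lowest vibrational state. With that term included, the step shows a 13.8 kcal/mol barrier in electronic energy with zero-point energy above the reactant at its lowest located minimum at ωB97M-V/def2-TZVP//B3LYP-D3(BJ)/def2-SVP in the gas phase. At B3LYP-D3(BJ)/def2-SVP in the gas phase, electronic energy with zero-point energy in place of electronic energy moves the barrier, counted from the reactant at its lowest located minimum, by 0.9 kcal/mol: the two values count as about the same. Enthalpy comes next, and here the step shows a 13.4 kcal/mol barrier in enthalpy above the reactant at its lowest located minimum at ωB97M-V/def2-TZVP//B3LYP-D3(BJ)/def2-SVP in the gas phase. Seen as a shift, at B3LYP-D3(BJ)/def2-SVP in the gas phase, enthalpy in place of electronic energy lowers the barrier, counted from the reactant at its lowest located minimum, by 1.3 kcal/mol. Free energy is the next kind, and the calculation finds a 14.7 kcal/mol barrier in free energy (harmonic, 1 atm) above the reactant at its lowest located minimum at ωB97M-V/def2-TZVP//B3LYP-D3(BJ)/def2-SVP in the gas phase. Seen as a shift, at B3LYP-D3(BJ)/def2-SVP in the gas phase, free energy (harmonic, 1 atm) in place of electronic energy moves the barrier, counted from the reactant at its lowest located minimum, by 0.0 kcal/mol: the two values count as about the same. The treatment of the low modes is the next term to vary, and the step now has a 14.3 kcal/mol barrier in free energy (low modes after Grimme, 1 atm) above the reactant at its lowest located minimum at ωB97M-V/def2-TZVP//B3LYP-D3(BJ)/def2-SVP in the gas phase. For the shift, at B3LYP-D3(BJ)/def2-SVP in the gas phase, free energy (low modes after Grimme, 1 atm) in place of electronic energy moves the barrier, counted from the reactant at its lowest located minimum, by 0.4 kcal/mol: the two values count as about the same.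

What about the standard state? With harmonic modes the step has a 14.7 kcal/mol barrier in free energy (harmonic, 1 M) above the reactant at its lowest located minimum at ωB97M-V/def2-TZVP//B3LYP-D3(BJ)/def2-SVP in the gas phase. With the low modes after Grimme it has a 14.3 kcal/mol barrier in free energy (low modes after Grimme, 1 M) above the reactant at its lowest located minimum at ωB97M-V/def2-TZVP//B3LYP-D3(BJ)/def2-SVP in the gas phase.

From where else can the count begin? The minimum at the reactant end of the path is a starting point of its own, and from there the step has a 14.3 kcal/mol barrier in electronic energy above the minimum at the reactant end of the path at ωB97M-V/def2-TZVP//B3LYP-D3(BJ)/def2-SVP in the gas phase.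

And where does the step lead? The drawn step shows a reaction energy that comes to -43.6 kcal/mol in electronic energy between the minima at the two ends of the path at B3LYP-D3(BJ)/def2-SVP in the gas phase. The step has a reaction energy that comes to -55.2 kcal/mol in electronic energy between the minima at the two ends of the path at ωB97M-V/def2-TZVP//B3LYP-D3(BJ)/def2-SVP in the gas phase.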